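`CC[C:9]#[N+:3][N-:1]C.CCC[C:8]#[N:4]>>CCC[c:8]1[n:1](C)[n:3][c:9](CC)[n:4]1`

`CC[C:9]#[N+:3][N-:1]C.C1COC([C:8]#[N:4])O1>>CC[c:9]1[n:3][n:1](C)[c:8](C2OCCO2)[n:4]1`

Taken from left to right as drawn, the one reaction is a 1,3-dipolar cycloaddition of a nitrile imine to a cyano group and so is the other.

In both reactions the left-hand side holds the same nitrile imine, with the ethyl group on C9, C9 triply bonded to N3, N3 bearing a positive formal charge, and N1, which carries the methyl group, bearing a negative one. Beside it stands a nitrile, whose cyano group is made up of C8 and N4. The right-hand side of each reaction is one neutral molecule, with a five-membered ring built from C8, N1, N3, C9 and N4. This molecule has two bonds that the left-hand side lacks: C9-N4 and N1-C8 form and close the ring. The triple bonds C9-N3 and N4-C8 of the left-hand side are gone, and each of these atom pairs remains linked as a ring bond. The one group that is changed is the substituent on C8. In the propyl member it is a chain of three carbons. In the 1,3-dioxolan-2-yl member it is a five-membered ring of three carbons and two oxygens, joined to C8 through the carbon between the two oxygens. On the left-hand side this group sits directly on the cyano carbon C8, an atom whose bonds change. On the right-hand side it sits on the same atom, now a ring atom between N1 and N4.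

The four numbers rest on the structures optimised at B3LYP-D3(BJ)/def2-SVP, on which the harmonic frequencies are computed at the same level; reaction energies are ranked with their signs, the more negative being the lower, and not ranked at 1.0 kcal/mol or less apart; for both members the reaction energy is taken between the separate, relaxed molecules of the two sides, right-hand side less left-hand side; the four reaction energies are computed at B3LYP-D3(BJ)/def2-SVP for the gas phase; the conditions behind a free energy are an ideal gas at 1 atm for each molecule, and 298.15 K; a product that is one molecule has less free motion than the two reactants had, and only the free energy counts that loss of entropy.

Taken in electronic energy, the reaction energy is -83.6 kcal/mol in the propyl member's case and -90.2 kcal/mol in the 1,3-dioxolan-2-yl member's; the difference comes to 6.6 kcal/mol, and the lower value belongs to the 1,3-dioxolan-2-yl member.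

For the reaction energy in free energy the calculation returns -64.7 kcal/mol for the propyl member and -70.3 kcal/mol for the 1,3-dioxolan-2-yl member: a difference of 5.6 kcal/mol, and the 1,3-dioxolan-2-yl member lies lower.

Run the 1,3-dioxolan-2-yl member's reaction forwards and the propyl member's backwards, on paper: the energy of that exchange is the 1,3-dioxolan-2-yl member's reaction energy less the propyl member's.

Between electronic energy and free energy the shifts in reaction energy are +18.9 kcal/mol for the propyl member, +19.9 kcal/mol for the 1,3-dioxolan-2-yl member; the difference reads -6.6 kcal/mol in electronic energy and -5.6 kcal/mol in free energy and so changes by 1.0 kcal/mol.

In this class, where 30 pairs of 34 reactions are counted, a reaction energy shifts by 19.2 kcal/mol in the median, a difference by 0.4 kcal/mol (sizes only); eight in ten differences change by 1.1 kcal/mol at most; ranking is possible in electronic energy for 20 pairs: in free energy the ranking comes out the same in 19, opposite in none, too close to call in 1; this pair was itself counted.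

For a pair of the class that was not counted, carry the difference in electronic energy over unchanged; eight times out of ten the difference in free energy lies within 1.1 kcal/mol of that; in 19 of the 20 ranked pairs the lower member stays the same; single reaction energies are shifted at least twice as much, 19.2 kcal/mol against 0.4 kcal/mol in the median; the 1.1 kcal/mol reflects how the differences scatter, not how accurate the harmonic treatment is.

In this pair the difference changes by 1.0 kcal/mol, within the rule's 1.1 kcal/mol; in electronic energy as in free energy, the lower reaction energy belongs to the 1,3-dioxolan-2-yl member.

How often such an estimate holds was counted on some computed cases of the class; for further cases it may hold less often.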